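Question: what are the named atoms of the two reactions drawn below, which bonds change between them, and what does the calculation find for each on the way over its saddle point?

`N[C:11](N)=[C:3](N)C[C:8](O)=[O:1]>>N[C:11]1(N)[O:1][C@:8]2(O)C[C@@:3]21N` is the first reaction. Its reactant, `N[C:11](N)=[C:3](N)C[C:8](O)=[O:1]`, is an open chain with four named atoms. C11 is an alkene carbon that bears two amino groups. C3 is the other alkene carbon; it bears one amino group and a methylene group. That methylene group has no label and leads on to C8, the carbon of a carboxylic acid group. O1 is the carbonyl oxygen on C8, and the hydroxyl group of the acid holds the other oxygen on C8. Read along the chain, the atoms are C11, C3, the methylene carbon, C8 and O1.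

`O=C1C[O:4][C@@H:7]2[C@H]1[CH2:2]2>>O=C1C[O+:4]=[C-:7][C@H]1[CH3:2]` is the second reaction. Its reactant, `O=C1C[O:4][C@@H:7]2[C@H]1[CH2:2]2`, also has four named atoms. The molecule is bicyclic: a five-membered ring that holds one ether oxygen and one ketone carbon shares an edge with a three-membered carbon ring. O4 is the ether oxygen. C7 is the carbon next to it, a member of both rings, and H7 is the one hydrogen on C7. C2 is the methylene carbon that belongs to the small ring alone. The other carbon shared by both rings has no label; it bears one hydrogen and is joined to the ketone carbon. A further methylene group, between the ketone carbon and O4, completes the large ring.

Now the changes in the open chain. C8-C3 forms, and C11-O1 forms. C11-C3 drops to a single bond, and C8-O1 drops to a single bond. At the saddle point the reacting atoms form a ring of four. The product, `N[C:11]1(N)[O:1][C@:8]2(O)C[C@@:3]21N`, is bicyclic. A four-membered ring with one oxygen and a three-membered carbon ring share one edge. The shared edge is C8-C3, the new bond between the former acid carbon and the former alkene carbon. The unlabelled methylene carbon is the third corner of the small ring. No atom leaves the molecule: the three amino groups and the hydroxyl group stand on the same carbons as in the reactant. C11 now bears its two amino groups and O1, and C8 bears its hydroxyl group and O1. The alkene and the carbonyl group are gone, and two rings are new.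

Then the changes in the bicyclic ketone. C7-C2 breaks, which opens the small ring. C7-H7 breaks and C2-H7 forms: the hydrogen moves from one carbon to the carbon that was its neighbour. O4-C7 rises to a double bond. C2, with H7 added to its two hydrogens, ends as a methyl group on the unlabelled ring carbon. C7 ends with no hydrogen, and the product `O=C1C[O+:4]=[C-:7][C@H]1[CH3:2]` is drawn with a negative formal charge on C7 and a positive one on O4. The five-membered ring and the ketone are still there. At the saddle point three of the four named atoms form a ring, and one changing bond lies outside it.

Side by side, each reaction has four named atoms and four changing bonds, each keeps all its atoms, and each has a three-membered carbon ring on one side of the arrow and an oxygen bonded to a reacting carbon. The differences are many. The first reaction builds two rings from a chain; the second opens one ring of two. In the first reaction two bonds form and none breaks; in the second one forms and two break. The first molecule carries three amino groups and an acid; the second has no nitrogen and carries a ketone and an ether. The first product is drawn without formal charges, the second with two. The first reactant has nine bonds to hydrogen, six in the amino groups, two on the methylene carbon and one in the hydroxyl group, and each stays where it is. The second reactant has six, all to carbon, and one of them changes its carbon.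

On the matter of hydrogen and of the count of molecules, in the second reaction a hydrogen is among the atoms whose bonds form or break, in the first reaction none is; both start from one molecule and end as one.

All barriers here stand at ωB97M-V/def2-TZVP on geometries from B3LYP-D3(BJ)/def2-SVP in the gas phase; each barrier is counted from the minimum at the reactant end of the path. Temperature 298.15 K; zero-point and thermal terms from a frequency calculation at B3LYP-D3(BJ)/def2-SVP. The first reaction's barrier in kcal/mol: electronic energy 56.6; with zero-point energy 54.8; enthalpy 54.4; free energy (harmonic, 1 atm) 56.1; free energy (low modes after Grimme, 1 M) 55.6. The second reaction's barrier in kcal/mol: electronic energy 59.5; with zero-point energy 55.7; enthalpy 55.8; free energy (harmonic, 1 atm) 55.7; free energy (low modes after Grimme, 1 M) 55.7. From 1 atm to 1 M neither free-energy barrier moves: in each reaction one species becomes one saddle point. Apart from the standard state, the last step moves the first reaction's barrier by about -0.4 and the second's by about 0.0 kcal/mol: the low modes' treatment after Grimme.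

For the ring closure of the chain and the hydrogen shift in the bicyclic ketone, the calculation finds that zero-point energy shifts the second reaction's barrier by -3.8 and the first reaction's by -1.8 kcal/mol; 2.0 kcal/mol lies between the two steps, and the lower one is the second reaction's. Bonds to hydrogen come next, among them C7-H7, which breaks: above 2,500 cm-1 the first reaction has nine modes in the reactant and nine at the saddle point, the second six and five; in both the first count equals the number of bonds to hydrogen atoms; C7-H7, the one bond to hydrogen that breaks in the second reaction, stands beside one such mode that is missing at its saddle point; the first reaction has no bond to hydrogen that breaks and keeps every such mode. With the stretches of the amino, hydroxyl and carbon-bound hydrogens set apart from the rest, the modes above 2,500 cm-1 move the first reaction's barrier by +0.7 and the second's by -4.5 kcal/mol: the second reaction's part is the lower by 5.2 kcal/mol; all other modes together move the first's by -2.5 and the second's by +0.7 kcal/mol. Our pair puts a ring closure among carbon and oxygen beside a hydrogen shift, and as in 79 of 100 pairs of this kind, the reaction with a hydrogen among the atoms whose bonds form or break has the lower zero-point step. The modes above 2,500 cm-1 are the stretches of the bonds to hydrogen; in the second reaction the one such bond that breaks has no stretch of that kind at the saddle point: it has become the motion over the barrier, which carries no zero-point energy: so the second reaction's barrier with zero-point energy falls. For the chain whose four named atoms close a ring, -1.8 kcal/mol is the first reaction's zero-point step; the 2,894 reactions from one molecule with no hydrogen among the atoms whose bonds form or break, whose changing bonds close a ring of four, have a median of -1.9, with the first tenth at -3.3 and the last at -0.8 kcal/mol: it lies between the two tenths. Where H7 goes from C7 to C2, the second reaction's zero-point step, -3.8 kcal/mol, lies between the first and the last tenth of the 830 reactions from one molecule, where a hydrogen goes from carbon to carbon: median -3.7, first and last tenth -5.2 and -2.7 kcal/mol. Between the ring closure and the hydrogen shift, the second reaction's barrier is the higher by 2.9 kcal/mol in electronic energy; in free energy (low modes after Grimme, 1 M) no more than 1.0 kcal/mol lies between the two.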